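Bonds to make and break in `O=[N+]([O-])[C:5](/[CH:6]=[CH:8]\[CH:1]=[CH2:9])=[C:2]=[O:7]>>O=[N+]([O-])[C:5]1=[CH:6][CH:8]=[CH:1][CH2:9][C:2]1=[O:7]`: C2-C9 forms, and no bond breaks outright. The step drawn here, read from left to right, is a six-electron ring closure of a dienylketene to a cyclohexa-2,4-dienone.

Reading the rest off the drawing: C5-C6 rises to a double bond, and C8-C1 rises to a double bond. C2-C5 drops to a single bond, C6-C8 drops to a single bond, and C1-C9 drops to a single bond. C2-O7 is drawn as a double bond on both sides. The ring in the product has six atoms. C9 is the methylene end of the chain, C2 is the central ketene carbon with O7 on it, and C5, next to C2, bears the nitro group.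

Open questions for later me: how far has the new bond got at the saddle point? Where do the ring bonds stand there? Is C2-O7 touched at all? Does charge move between the two closing ends? How high is the climb, and where does the step end?

The charges are IAO charges and the bond orders are of Wiberg's kind, in the IAO basis, at B3LYP-D3(BJ)/def2-SVP.

Start with the closing pair. The optimised saddle structure has C2-C9 at 2.22 Å at the transition state, against C2-C9 at 1.53 Å at the product end of the path. The forming bond stands as C2-C9 with a bond order of 0.28 at the transition state; C2-C9 has covered 27% of the way to its product bond order. The saddle point is early, and the path has a single stage. The saddle structure has a single imaginary frequency of 406i cm-1.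

Now the ring. For the two bonds that end up double, the saddle point has C5-C6 with a bond order of 1.21 at the transition state and C8-C1 with a bond order of 1.23. The three that end up single stand at C2-C5 with a bond order of 1.36, C6-C8 with a bond order of 1.61 and C1-C9 with a bond order of 1.61. Around the oxygen, the saddle point has C2-O7 with a bond order of 2.03.

On to the charge question. For the carbonyl end the calculation sets a charge of 0.49 e on C2 at the reactant end of the path beside a charge of 0.42 e on C2 at the transition state. For the methylene end there is a charge of -0.29 e on C9 at the reactant end of the path beside a charge of -0.32 e on C9 at the transition state.

Now the height. Energies are given in electronic energy at ωB97M-V/def2-TZVP//B3LYP-D3(BJ)/def2-SVP in the gas phase, unless something else is named, and a barrier is counted from the reactant at its lowest located minimum. The climb to the saddle point comes to a barrier of 10.9 kcal/mol in electronic energy above the reactant at its lowest located minimum at ωB97M-V/def2-TZVP//B3LYP-D3(BJ)/def2-SVP in the gas phase. The step ends with a reaction energy of -25.1 kcal/mol in electronic energy between the separate, relaxed molecules of the two sides at ωB97M-V/def2-TZVP//B3LYP-D3(BJ)/def2-SVP in the gas phase.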